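What could the forecaster see, and what not? The forecaster could see the structures of one step, the bonds that change, the level and the medium. What could not be seen was any number from the calculation.

What does the drawing hold? The step as drawn is `Br[C:7]1=[CH:5][C@@H:4]([B:9]2OCCO2)[CH:8]=[CH:1]1>>Br[C:7]1=[CH:1][C@H:8]([B:9]2OCCO2)[CH:4]=[CH:5]1`. The carbon ring in the drawing has five atoms. Going round it, one meets C4, C5, C7, C1 and C8. Bromine stands on C7, and B9 belongs to a second ring in which it is bonded to two oxygen atoms. On the left B9 stands on C4, which carries one hydrogen and is joined to both C5 and C8. The double bonds of the ring on that side are C7-C5 and C8-C1.

What must change? B9-C4 breaks and a new bond B9-C8 forms. C4-C5 rises to a double bond, and so does C1-C7. C7-C5 drops to a single bond, and so does C8-C1.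

As drawn, from left to right, this step is a [1,5]-sigmatropic shift of a boryl group around a cyclopentadiene ring.

The two sides of this step are mirror images of one molecule, which a drawing without stereo marks does not show: the step is degenerate.

Where should the boron travel? The forecaster pictured the boron bridging C4 and C8 at the transition state. It reasoned that the vacant p orbital of boron would accept electron density from the developing pi system. It argued that this would make the bridging bonding stabilising.

How high should the barrier be? The forecaster expected the two oxygen atoms to donate into boron and blunt its Lewis acidity. It reasoned that the barrier should then be noticeably higher than with two alkyl groups on boron. It guessed a single figure for that barrier.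

What should the transition state look like? The forecaster reasoned that mirror-image ends would make the step thermoneutral. It concluded that the transition state should be symmetric, with the breaking and forming bonds equal in length. It expected each of them to be stretched beyond a normal carbon-boron single bond and short of full cleavage. It guessed one length for both bonds and a central transition state.

How high is the climb? What follows is electronic energy at ωB97M-V/def2-TZVP on geometries from B3LYP-D3(BJ)/def2-SVP in the gas phase, with each barrier counted from the minimum at the reactant end of the path, wherever nothing else is named. The step has a reaction energy of 0.0 kcal/mol at ωB97M-V/def2-TZVP//B3LYP-D3(BJ)/def2-SVP in the gas phase, in electronic energy, between the minima at the two ends of the path. The path runs in one stage. For the climb itself, the calculation gives a 14.1 kcal/mol barrier at ωB97M-V/def2-TZVP//B3LYP-D3(BJ)/def2-SVP in the gas phase, in electronic energy, above the minimum at the reactant end of the path. The blind forecast of 17.0 kcal/mol for the barrier in electronic energy above the minimum at the reactant end of the path at ωB97M-V/def2-TZVP//B3LYP-D3(BJ)/def2-SVP in the gas phase was 2.9 kcal/mol too high.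

How long is the bond that breaks? The path opens with B9-C4 measuring 1.58 Å at the reactant end of the path, and on the way it passes through B9-C4 measuring 1.78 Å at the transition state. The forecast of 1.87 Å for B9-C4 was 0.09 Å too long, which counts as a hit.

And the bond that forms? The path closes with B9-C8 measuring 1.58 Å at the product end of the path, and the optimised saddle point has B9-C8 measuring 1.77 Å at the transition state. The forecast of 1.87 Å for B9-C8 was 0.10 Å too long, which counts as a hit. B9-C8 at the transition state, 1.77 Å, and B9-C4, 1.78 Å, are about the same.

What do the electrons do along the way? The charges are IAO charges and the bond orders are of Wiberg's kind, in the IAO basis, at B3LYP-D3(BJ)/def2-SVP. The migrating boron has a charge of 0.50 e on B9 at the reactant end of the path and a charge of 0.50 e on B9 at the transition state. The carbon it leaves has a charge of -0.25 e on C4 at the reactant end of the path and a charge of -0.20 e on C4 at the transition state. The carbon it reaches has a charge of -0.13 e on C8 at the reactant end of the path and a charge of -0.20 e on C8 at the transition state.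

How far have the bonds come at the saddle point? The two bonds to boron show a B9-C8 bond order of 0.51 and a B9-C4 bond order of 0.50. In the ring stand a C4-C5 bond order of 1.30 and a C8-C1 bond order of 1.29. Beside them come a C1-C7 bond order of 1.43 and a C7-C5 bond order of 1.42. B9-C8 has made 55% of its change in bond order, and B9-C4 has made 47% of its change in bond order. The two forming and breaking bonds have made 51% of their change in bond order on average.

Where, then, does the saddle point stand between the two ends? The blind forecast that the transition state would be central holds: the transition state is central.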